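Bonds to make and break, by atom label, in this step: `Br[C:1]#[N+:7][O-:2].O=C1C=CC(=O)[CH:9]=[C:5]1Cl>>O=C1C=CC(=O)[C@H:9]2[O:2][N:7]=[C:1](Br)[C@@:5]12Cl`.

Two bonds form, C1-C5 and O2-C9. No bond breaks outright. C1-N7 is a triple bond on the left of the arrow and drops to a double bond on the right, and C5-C9 drops to a single bond. O2-N7 is drawn as a single bond on both sides.

Now the atoms, left partner. C1 carries bromine and is tied to N7 by the triple bond. N7 bears the formal plus charge, and O2, bonded to N7, bears the formal minus charge. That makes a chain of three atoms, C1, N7 and O2, with bromine on its carbon end. The two ends of that chain, C1 and O2, are the atoms that take up the new bonds.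

Right partner: a six-membered ring with two carbonyl groups opposite each other and two ring double bonds between them. One of those double bonds is C5-C9. C5 carries chlorine, C9 carries hydrogen, and each is attached to a carbonyl carbon. The other ring double bond has a hydrogen on each carbon and no label; it is drawn unchanged in the product, as are both carbonyl groups.

Pairing: C1 goes onto the chlorine-bearing C5 and O2 goes onto C9. Reading the product atom by atom, the new ring runs C1, N7, O2, C9, C5 and back to C1, fused to the old six-membered ring along C5-C9. C5 now has four neighbours: chlorine, C1, C9 and a carbonyl carbon. C9 has hydrogen, O2, C5 and the other carbonyl carbon. Both are stereocentres as drawn. Bromine stays on C1, and the C1-N7 double bond is part of the new ring. The product is drawn with no formal charge on N7 or O2.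

Each number in a solvent rests on single points at the gas-phase geometries, in electronic energy at B3LYP-D3(BJ)/def2-SVP, and is set against the gas phase; the barrier is counted from the complex of the two partners; up to 0.5 kcal/mol counts as about the same.

At the saddle point C1, C5, C9, O2 and N7 form a ring of five atoms.

The calculation finds a barrier of 14.0 kcal/mol in the gas phase.

In the conductor-like model acetonitrile raises the barrier by 0.4 kcal/mol and toluene raises it by 0.2 kcal/mol: both count as about the same as in the gas phase.

In SMD acetonitrile raises the barrier by 0.1 kcal/mol and toluene raises it by 0.3 kcal/mol: both count as about the same as in the gas phase.

For each solvent the two continuum models, the conductor-like one and SMD, give barriers within 0.5 kcal/mol of each other.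

Charges are IAO charges.

The labelled atoms are C1, the carbon bearing bromine, N7 and O2 of the same partner, C5, the ring carbon bearing chlorine, and C9, its ring neighbour bearing hydrogen; at them C1-C5 and O2-C9 form, C1-N7 drops to a double bond and C5-C9 drops to a single bond.

At the transition state the labelled atoms bear 0.27 e less charge, signs aside, than at the reactant end of the path.

Of every 100 steps computed alike whose labelled atoms bear over 0.10 e less charge, signs aside, at the transition state, acetonitrile in the conductor-like model lowers the barrier in 30, leaves it about the same in 35 and raises it in 35: this step is one of the 35 with about the same barrier; in SMD acetonitrile leaves this step's barrier about the same.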